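Let us start with what stands on the board. The diene `Cl[C:7]([CH:8]=[CH2:9])=[CH2:3]` carries a chlorine on C7, an inner carbon, and both of its ends, C3 and C9, are plain methylene groups. The quinone `O=C1C=CC(=O)[CH:1]=[C:2]1Cl` has two ring double bonds. The one that reacts is C1-C2, with a chlorine on C2, a hydrogen on C1, and a carbonyl carbon next to each of them.

We read the bond changes off the product `O=C1C=CC(=O)[C@@H:1]2[CH2:9][CH:8]=[C:7](Cl)[CH2:3][C@:2]12Cl`. C9-C1 forms and C3-C2 forms. C9-C8 drops to a single bond, C7-C3 drops to a single bond, C1-C2 drops to a single bond, and C8-C7 rises to a double bond. The chlorinated end of the quinone bond thus joins the methylene group next to the chlorinated diene carbon. At the saddle point the reacting atoms form a ring of six atoms, and the approach is endo.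

Now we need energies, and with them a convention: the level is B3LYP-D3(BJ)/def2-SVP in the gas phase and the energies are given in electronic energy, unless something else is named; a barrier is counted from the separated molecules. The saddle point and the minima on both sides are optimised there, and every other level is a single point on those geometries. How far does the barrier differ from level to level? Which way does each shift go?

We take the shifts in turn, starting with the plain relative of the geometry's own level: going from B3LYP-D3(BJ)/def2-SVP to B3LYP/6-31G(d)//B3LYP-D3(BJ)/def2-SVP, in electronic energy in the gas phase, raises the barrier, counted from the separated molecules, by 13.7 kcal/mol. Keeping the method and changing the basis set, going from B3LYP-D3(BJ)/def2-SVP to B3LYP-D3(BJ)/def2-TZVP//B3LYP-D3(BJ)/def2-SVP, in electronic energy in the gas phase, raises the barrier, counted from the separated molecules, by 4.3 kcal/mol. Next on the board, going from B3LYP-D3(BJ)/def2-SVP to M06-2X/6-311+G(d,p)//B3LYP-D3(BJ)/def2-SVP, in electronic energy in the gas phase, raises the barrier, counted from the separated molecules, by 3.4 kcal/mol. For the fourth level, going from B3LYP-D3(BJ)/def2-SVP to ωB97M-V/def2-TZVP//B3LYP-D3(BJ)/def2-SVP, in electronic energy in the gas phase, raises the barrier, counted from the separated molecules, by 6.9 kcal/mol. And for the fifth, going from B3LYP-D3(BJ)/def2-SVP to ωB97X-D/def2-SVP//B3LYP-D3(BJ)/def2-SVP, in electronic energy in the gas phase, raises the barrier, counted from the separated molecules, by 4.6 kcal/mol.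

That leaves the barriers themselves, in the same order of levels: with the saddle point and the minima on both sides kept as optimised at B3LYP-D3(BJ)/def2-SVP, the barrier in electronic energy above the separated molecules in the gas phase comes to 7.9 kcal/mol at B3LYP-D3(BJ)/def2-SVP, 21.6 kcal/mol at B3LYP/6-31G(d), 12.3 kcal/mol at B3LYP-D3(BJ)/def2-TZVP, 11.3 kcal/mol at M06-2X/6-311+G(d,p), 14.8 kcal/mol at ωB97M-V/def2-TZVP and 12.5 kcal/mol at ωB97X-D/def2-SVP.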